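`Clc1ccc([C@@H:2]2[CH2:6][CH:9]=[N:4]2)cc1`

A para-chlorophenyl group sits on C2 of `Clc1ccc([C@@H:2]2[CH2:6][CH:9]=[N:4]2)cc1`, and it is the one substituent on the ring. C2 also carries one hydrogen; it is the saturated ring carbon on nitrogen and, as drawn, the stereocentre of the molecule. On either side of C2 stand its two ring neighbours: C6, a methylene carbon with two hydrogens and no other group, and N4, which bears neither hydrogen nor substituent. C9, the ring atom opposite C2, carries a single hydrogen and shares the ring's one double bond with N4. Read around the ring in `Clc1ccc([C@@H:2]2[CH2:6][CH:9]=[N:4]2)cc1`, the atoms come in the order C2, C6, C9, N4, which makes a four-membered ring of three carbons and one nitrogen. The chlorine stands on the benzene ring, para to the point where that ring joins C2, and no bond at the chlorine or within the benzene ring changes.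

The whole change is written `Clc1ccc([C@@H:2]2[CH2:6][CH:9]=[N:4]2)cc1>>Clc1ccc(/[CH:2]=[N:4]/[CH:9]=[CH2:6])cc1`. In this step C6-C2 breaks and the four-membered ring opens. C6-C9 rises to a double bond, N4-C2 rises to a double bond, and C9-N4 drops to a single bond.

The product, `[CH2:6]=[CH:9]/[N:4]=[CH:2]/c1ccc(Cl)cc1`, is an open chain that runs C2, N4, C9, C6, with nitrogen inside the chain and two double bonds, one on each side of it. The para-chlorophenyl group stays on C2, which keeps its one hydrogen and is now a doubly bound imine carbon, so the stereocentre of the ring is gone. That double bond is drawn in the (E) form. C9 keeps its single hydrogen, and C6 has become the methylene end of the chain, still with its two hydrogens.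

For this reaction's class there is a card, counted over 46 reactions that we computed ourselves; as drawn, each is a four-electron ring opening of a 1-azetine, and each has a path that joins its two ends; all of them are computed here along the path that forms the new carbon-nitrogen double bond in the (E) form, and start from a 1-azetine with a group at position 4, the saturated carbon on nitrogen. At ωB97M-V/def2-TZVP//B3LYP-D3(BJ)/def2-SVP in the gas phase, all energies are electronic; a barrier counts from the minimum at the reactant end of the path. From 26.7 kcal/mol to 34.4 kcal/mol run the middle eight tenths of the card's barriers; the median of all is 30.6 kcal/mol. The card's test on itself: each member is left out in turn and given the median of the others; the mean absolute error is 2.3 kcal/mol, and 59% of the estimates lie within two kcal/mol. For this reaction the estimate, the median of the other members, is 30.6 kcal/mol. Computed for this reaction itself, the barrier is 29.8 kcal/mol. Against the card's middle eight tenths this barrier lies inside the span. At 0.8 kcal/mol too high, the estimate's miss is smaller than the card's mean error of 2.3 kcal/mol. At the saddle point, for C6-C2 eight of ten of the card's reactions have 2.06 Å to 2.11 Å, the card estimates 2.09 Å, and the calculation gives 2.09 Å. Judged by how far the bond changes have come, the transition state is central.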